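`[N-:5]=[N+:6]=[O:2].COC[C:9]1=[CH:8]CCCC1`

C9 carries the methoxymethyl group and C8 carries one hydrogen, and these two atoms share the double bond of the ring. That ring has six atoms. The other molecule is a chain of three atoms, N5, N6 and O2, with the negative formal charge on N5 and the positive one on N6. The step as drawn: `[N-:5]=[N+:6]=[O:2].COC[C:9]1=[CH:8]CCCC1>>COC[C@@:9]12CCCC[C@@H:8]1[N:5]=[N:6][O:2]2`. The step drawn here, read from left to right, is a 1,3-dipolar cycloaddition of nitrous oxide to an alkene. Two bonds form, O2-C9 and N5-C8. C9-C8 drops to a single bond, and so does O2-N6. At the transition state the reacting atoms form a ring of five atoms.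

The forecaster reasoned that this dipole was an exceptionally poor one. It expected the dipole to bend substantially on the way to the saddle point. The forecaster thought the methoxymethyl group would activate the alkene only weakly. From this the forecaster inferred a barrier for an unactivated alkene. The forecaster reasoned that two new bonds in place of two pi bonds would release energy; it thought the weak nitrogen-oxygen single bond would cap the gain.

Energies are given in electronic energy at ωB97M-V/def2-TZVP//B3LYP-D3(BJ)/def2-SVP in the gas phase and a barrier is counted from the separated molecules, unless something else is named. For this step the calculation gives a 29.8 kcal/mol barrier at ωB97M-V/def2-TZVP//B3LYP-D3(BJ)/def2-SVP in the gas phase, in electronic energy, above the separated molecules. The blind forecast of 32.0 kcal/mol for the barrier in electronic energy above the separated molecules at ωB97M-V/def2-TZVP//B3LYP-D3(BJ)/def2-SVP in the gas phase turned out 2.2 kcal/mol too high.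

Same saddle point, next kind of energy. Zero-point energy is the vibrational energy a molecule keeps even in its lowest vibrational state. With that term the step shows a 30.8 kcal/mol barrier at ωB97M-V/def2-TZVP//B3LYP-D3(BJ)/def2-SVP in the gas phase, in electronic energy with zero-point energy, above the separated molecules.

Enthalpy brings a 30.0 kcal/mol barrier at ωB97M-V/def2-TZVP//B3LYP-D3(BJ)/def2-SVP in the gas phase, in enthalpy, above the separated molecules.

Free energy comes next, and the plain harmonic treatment gives a 41.9 kcal/mol barrier at ωB97M-V/def2-TZVP//B3LYP-D3(BJ)/def2-SVP in the gas phase, in free energy (harmonic, 1 atm), above the separated molecules. Switching the standard state brings a 40.0 kcal/mol barrier at ωB97M-V/def2-TZVP//B3LYP-D3(BJ)/def2-SVP in the gas phase, in free energy (harmonic, 1 M), above the separated molecules. Treating the low modes differently brings a 42.2 kcal/mol barrier at ωB97M-V/def2-TZVP//B3LYP-D3(BJ)/def2-SVP in the gas phase, in free energy (low modes after Grimme, 1 atm), above the separated molecules. Both choices at once bring a 40.3 kcal/mol barrier at ωB97M-V/def2-TZVP//B3LYP-D3(BJ)/def2-SVP in the gas phase, in free energy (low modes after Grimme, 1 M), above the separated molecules.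

Now keep the geometries and swap the level. On the geometries optimised at B3LYP-D3(BJ)/def2-SVP, the saddle point's and those of the minima on both sides, the barrier in electronic energy above the separated molecules in the gas phase comes to 24.3 kcal/mol at B3LYP-D3(BJ)/def2-SVP, 29.1 kcal/mol at ωB97X-D/6-311+G(d,p), 28.9 kcal/mol at ωB97X-D/def2-SVP, 32.9 kcal/mol at ωB97X-D/def2-TZVP and 29.8 kcal/mol at ωB97M-V/def2-TZVP.

Continuum solvent comes last. Going from the gas phase to the SMD (solvation model based on density) continuum model of acetonitrile at B3LYP-D3(BJ)/def2-SVP, in electronic energy, lowers the barrier, counted from the separated molecules, by 1.3 kcal/mol.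

Where does the step lead? The path ends with a -7.1 kcal/mol reaction energy at ωB97M-V/def2-TZVP//B3LYP-D3(BJ)/def2-SVP in the gas phase, in electronic energy, between the minima at the two ends of the path. The step also shows a -13.5 kcal/mol reaction energy at ωB97M-V/def2-TZVP//B3LYP-D3(BJ)/def2-SVP in the gas phase, in electronic energy, between the separate, relaxed molecules of the two sides. The blind forecast of -15.0 kcal/mol for the reaction energy in electronic energy between the separate, relaxed molecules of the two sides at ωB97M-V/def2-TZVP//B3LYP-D3(BJ)/def2-SVP in the gas phase turned out 1.5 kcal/mol too low, which counts as a hit.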